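`Cc1cc(C2CC2)c[n:1][c:8]1[N:7]=[N+:3]=[N-:6]`

The reactant has a six-membered ring in which the ring nitrogen N1 is bonded to C8. C8 carries the azide chain N7, N3, N6, so the far end of that chain can reach back toward N1. The other ring neighbour of C8 bears a methyl group, and a cyclopropyl group stands on a ring carbon one atom removed from N1. The step as drawn is `Cc1cc(C2CC2)c[n:1][c:8]1[N:7]=[N+:3]=[N-:6]>>Cc1cc(C2CC2)c[n:1]2[c:8]1[n:7][n:3][n:6]2`. The step drawn here, read from left to right, is an azide-tetrazole ring closure. N1-N6 forms, and no bond breaks. The product carries a five-membered ring fused to the six-membered one.

The forecaster reasoned that the azide would have to bend so that N6 could approach N1. It expected this bending to be the main cost of the climb. The forecaster judged that the methyl group and the cyclopropyl group would each help the closure slightly. The forecaster reasoned that a new bond and a new ring should favour the product. It expected positive character on N1 to offset part of that gain. The forecaster expected only a mild net gain, since no surrounding medium would stabilise the polar product.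

Here the level is ωB97M-V/def2-TZVP//B3LYP-D3(BJ)/def2-SVP in the gas phase, energies are told in electronic energy and a barrier is measured from the reactant at its lowest located minimum, save where something else is named. For the closure, the calculation gives a barrier of 20.0 kcal/mol at ωB97M-V/def2-TZVP//B3LYP-D3(BJ)/def2-SVP in the gas phase, in electronic energy, above the reactant at its lowest located minimum. The blind forecast of 20.0 kcal/mol for the barrier in electronic energy above the reactant at its lowest located minimum at ωB97M-V/def2-TZVP//B3LYP-D3(BJ)/def2-SVP in the gas phase was exactly right, which counts as a hit.

The same saddle point can be quoted in other kinds of energy. With the zero-point term included, the closure has a barrier of 19.5 kcal/mol at ωB97M-V/def2-TZVP//B3LYP-D3(BJ)/def2-SVP in the gas phase, in electronic energy with zero-point energy, above the reactant at its lowest located minimum. Enthalpy comes next, with a barrier of 18.9 kcal/mol at ωB97M-V/def2-TZVP//B3LYP-D3(BJ)/def2-SVP in the gas phase, in enthalpy, above the reactant at its lowest located minimum. The free energy of activation is the Gibbs free energy of the saddle point minus that of the reactant, the quantity that enters the rate of a step. The closure shows a barrier of 20.1 kcal/mol at ωB97M-V/def2-TZVP//B3LYP-D3(BJ)/def2-SVP in the gas phase, in free energy (harmonic, 1 atm), above the reactant at its lowest located minimum. A different treatment of the low modes brings a barrier of 20.0 kcal/mol at ωB97M-V/def2-TZVP//B3LYP-D3(BJ)/def2-SVP in the gas phase, in free energy (low modes after Grimme, 1 atm), above the reactant at its lowest located minimum. A change of standard state gives a barrier of 20.1 kcal/mol at ωB97M-V/def2-TZVP//B3LYP-D3(BJ)/def2-SVP in the gas phase, in free energy (harmonic, 1 M), above the reactant at its lowest located minimum and a barrier of 20.0 kcal/mol at ωB97M-V/def2-TZVP//B3LYP-D3(BJ)/def2-SVP in the gas phase, in free energy (low modes after Grimme, 1 M), above the reactant at its lowest located minimum.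

The level of theory is the next thing to vary. Level after level on the same structures (the saddle point and the minima on both sides, from B3LYP-D3(BJ)/def2-SVP), the barrier in electronic energy above the reactant at its lowest located minimum in the gas phase reads 20.4 kcal/mol at B3LYP-D3(BJ)/def2-SVP, 20.7 kcal/mol at PBE0-D3(BJ)/def2-SVP, 21.7 kcal/mol at ωB97X-D/def2-SVP and 20.0 kcal/mol at ωB97M-V/def2-TZVP. In electronic energy in the gas phase, the change from B3LYP-D3(BJ)/def2-SVP to PBE0-D3(BJ)/def2-SVP//B3LYP-D3(BJ)/def2-SVP moves the barrier, counted from the reactant at its lowest located minimum, by 0.3 kcal/mol: the two values count as about the same. In electronic energy in the gas phase, the change from B3LYP-D3(BJ)/def2-SVP to ωB97X-D/def2-SVP//B3LYP-D3(BJ)/def2-SVP raises the barrier, counted from the reactant at its lowest located minimum, by 1.3 kcal/mol.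

The remaining question is where the step leads. The closure ends with a reaction energy of -5.9 kcal/mol at ωB97M-V/def2-TZVP//B3LYP-D3(BJ)/def2-SVP in the gas phase, in electronic energy, between the minima at the two ends of the path. The calculation also holds a reaction energy of -6.3 kcal/mol at ωB97M-V/def2-TZVP//B3LYP-D3(BJ)/def2-SVP in the gas phase, in electronic energy, between the reactant and the product, each at its lowest located minimum. It further records a reaction energy of 0.2 kcal/mol at B3LYP-D3(BJ)/def2-SVP in the gas phase, in electronic energy, between the minima at the two ends of the path. The blind forecast of -4.0 kcal/mol for the reaction energy in electronic energy between the reactant and the product, each at its lowest located minimum at ωB97M-V/def2-TZVP//B3LYP-D3(BJ)/def2-SVP in the gas phase was 2.3 kcal/mol too high.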